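`Cc1c(NC(=O)/C=C/c2ccc([CH:4]=[O:9])cc2)c(ccc1)C.CN1[C:7]SC(=C1C)C.CO`

The bonds that have to change are C4-C7 and C4-O9, in the reaction as drawn: `Cc1c(NC(=O)/C=C/c2ccc([CH:4]=[O:9])cc2)c(ccc1)C.CN1[C:7]SC(=C1C)C.CO>>c1cc(ccc1/C=C/C(Nc1c(cccc1C)C)=O)[C@@H:4]([O-:9])[c:7]1[n+](C)c(C)c(C)s1.CO`.

As drawn, the step is an addition of an N-heterocyclic carbene to an aldehyde, with methanol beside the oxygen.

What can the structures settle? In the trimethylthiazolylidene, a five-membered ring holds sulfur, nitrogen and three carbons, with a methyl group on the nitrogen and on each of two ring carbons. C7 is the ring carbon between sulfur and nitrogen, and it bears no hydrogen as drawn. In the substrate, C4 is the aldehyde carbon, bonded to O9, to one hydrogen and to a benzene ring; opposite it on that ring stands an alkene chain that finishes in an amide. Across the reaction, C4-C7 forms and C4-O9 turns into a single bond. The product has a formal negative charge on O9 and a formal positive charge on the ring nitrogen. The methanol carries no labelled atom and is drawn unchanged on both sides.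

The drawings leave questions open. How close do C4 and C7 stand at the transition state? How much double-bond character remains in C4-O9 there? As for the measure of a bond, GFN2-xTB gave the Wiberg bond orders.

The optimised transition state has a C4-C7 length of 2.07 Å at the saddle. What bonding goes with that distance? The computation yields C4-C7 with a bond order of 0.36, beside C4-O9 with a bond order of 1.58. For comparison, the product shows C4-C7 measuring 1.53 Å at the path's product end.

Only now come the energies: how large is the barrier, and where does the step come out?

OrbMol v2 (a neural network potential) supplied both geometries and energies. The potential approximates ωB97M-V with def2-TZVPD. Electronic energies were corrected by a small network taught on related steps at the potential's target DFT level.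

Energies are gas-phase free energy (1 atm, 298 K, Grimme's treatment of low modes), measured from the starting minimum; in that minimum the molecules lie together as a single complex.

The computed step has a barrier of 6.5 kcal/mol. Its balance in the calculation is a -3.5 kcal/mol reaction energy, between the minima at either end, with the products still together as one complex. The start is one located arrangement of the partners, in one conformer, which need not be the lowest. A hydrogen bond that is not drawn joins a hydroxyl hydrogen of the methanol to O9 at all three points. The correction enters the electronic energy only, and the thermal terms are the potential's own.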